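Question: for the step `C=[C:8]([C:4](=O)[NH2:7])/[CH:3]=[CH:5]\N>>O=[C:4]=[NH:7].C=[C:8]=[CH:3][CH2:5]N`, how high is the barrier, how long are the changing bonds at the saddle point, and what does the transition state look like?

On seeing the structures, the forecaster thought of a fragmentation through a ring of six reacting atoms. As drawn, the reactant `C=[C:8](/[CH:3]=[CH:5]\N)[C:4]([NH2:7])=O` carries a primary amide group on C8. C8 is bonded to C3, and C3 is double-bonded to C5, which bears an amino group. The products are `[NH:7]=[C:4]=O` and `C=[C:8]=[CH:3][CH2:5]N`. Between the two drawings C5-H7 forms, N7-H7 breaks and C4-C8 breaks. C4-N7 rises to a double bond, C8-C3 rises to a double bond, and C3-C5 drops to a single bond.

The forecaster reasoned that the barrier should be high on several grounds. It thought that the carbon-carbon bond to be cut joins two trigonal carbons and should be strong. The amide hydrogen was expected to be only weakly acidic. The forecaster argued that the push of the amino group would put the nucleophilic character on C3, so that C5 should be the poorer site to receive the hydrogen. It reasoned that a ring holding a double bond and a carbon that wants to become linear would be costly to close. The forecaster assumed that the breaking sigma bond would need a twist to find overlap with the diene. The forecaster judged that the reactant would give up the conjugation of its amide, diene and enamine parts, so that the product side should be costly to reach. From this the forecaster inferred that the transition state should look like the products. C4-C8 was expected to be considerably stretched, and the hydrogen was expected to sit close to C5.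

The energies are electronic energies at B3LYP-D3/TZVP in the gas phase, each side as the set optimised it, each molecule on its own: the energies and the saddle point come from the RGD1 data set, which assigned the saddle point to this reaction with a trained classifier and reports no path followed from it at a DFT level. Ours are the bond orders (Wiberg, IAO basis) and the IAO charges, at B3LYP-D3(BJ)/def2-SVP on the set's geometries.

The hydrogen comes up as the opening item of the answer. The optimised saddle point has a C5-H7 distance of 1.25 Å at the transition state, beside an N7-H7 distance of 1.55 Å. For the new bond to carbon, the forecast of 1.30 Å for C5-H7 came out 0.05 Å too long, which counts as a hit. The bond between the amide carbon and the diene is the next item. The calculation finds a C4-C8 distance of 2.04 Å. The forecast of 2.10 Å for C4-C8 came out 0.06 Å too long, which counts as a hit.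

The bond orders give a second reading of the same picture. The set's geometry shows C5-H7 with a bond order of 0.56, N7-H7 with a bond order of 0.27 and C4-C8 with a bond order of 0.41. Among the bonds that only change their order, the analysis has C4-N7 with a bond order of 1.66, C8-C3 with a bond order of 1.44 and C3-C5 with a bond order of 1.22. As shares of the change between reactant and product: C5-H7 has made 59% of its change in bond order, N7-H7 has made 69% of its change in bond order, and C4-C8 has made 58% of its change in bond order. On average the three forming and breaking bonds stand at 62% of their change in bond order. The six changes come with a synchronicity of 0.94 at the transition state. On the position of the saddle point between the two sides, the blind forecast that the transition state would be late holds: the saddle point is late.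

The energies close the answer. The two products stand at a 37.0 kcal/mol reaction energy. The back reaction has a 37.4 kcal/mol reverse barrier above the separate products. In the forward direction the computed result is a 74.5 kcal/mol barrier above the reactant. Against that height, the blind forecast of 65.0 kcal/mol for the barrier came out 9.5 kcal/mol too low.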